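`[CH2:2]=[N+:1]=[N-:8].CC(=O)c1ccc([C:5]#[C:9]C)cc1`

Student: What happens, bond by bond, when this diazo compound meets this alkyne?

Tutor: Let us begin with the bonds that have to be made, C2-C5 and N8-C9, and keep the reaction as drawn in front of us: `[CH2:2]=[N+:1]=[N-:8].CC(=O)c1ccc([C:5]#[C:9]C)cc1>>CC(=O)c1ccc([C:5]2=[C:9](C)[N:8]=[N:1][CH2:2]2)cc1`. The step drawn here, read from left to right, is a 1,3-dipolar cycloaddition of a diazo compound to an alkyne.

Now read the left side slowly. The diazo compound `[CH2:2]=[N+:1]=[N-:8]` is a chain of three atoms: the methylene carbon C2, the central N1 with a formal positive charge, and the terminal N8 with a formal negative charge. The alkyne `CC(=O)c1ccc([C:5]#[C:9]C)cc1` has its triple bond between C5 and C9. C5 carries a benzene ring with an acetyl group on it, and C9 carries a methyl group.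

Then the right side, `CC(=O)c1ccc([C:5]2=[C:9](C)[N:8]=[N:1][CH2:2]2)cc1`. Walk round the new ring: C2 is bonded to C5, C5 to C9, C9 to N8, N8 to N1, and N1 back to C2. That ring has five atoms, and both formal charges are gone from the drawing. C2 keeps its two hydrogens, the methyl group stays on C9, and the benzene ring stays on C5. The acetyl group is drawn alike on both sides.

Compare the drawn bonds as well. C2-N1 is double on the left and single on the right, so it drops to a single bond. C5-C9 is triple on the left and double on the right. N1-N8 is drawn double on both sides.

To follow these atoms along the path, we need two conventions. The setting, unless another is named: electronic energy, B3LYP-D3(BJ)/def2-SVP, the gas phase, with a barrier measured from the complex of the two partners. The bond orders are of Wiberg's kind, in the IAO basis.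

Now look at C2 and C5, and at N8 and C9, at a point on the path. At 26% of the stretch of the path in which the bonds change, the electronic energy at B3LYP-D3(BJ)/def2-SVP in the gas phase is 20.1 kcal/mol above the complex of the two partners, with C2-C5 at 2.33 Å (bond order 0.22), N8-C9 at 2.34 Å (0.20).

Where does the transition state lie? 32% of the stretch of the path in which the bonds change lies before the transition state.

How high is it? The climb comes out as a 20.7 kcal/mol barrier above the complex of the two partners, in electronic energy at B3LYP-D3(BJ)/def2-SVP in the gas phase. Beside it stands a 22.1 kcal/mol barrier above the complex of the two partners, in electronic energy at ωB97M-V/def2-TZVP//B3LYP-D3(BJ)/def2-SVP in the gas phase.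

How far have the bond changes come at the transition state? Judged by how far the bond changes have come at the transition state, 27% on average (under 40% early, over 60% late), the transition state is early; the per cent of the stretch says where it lies on the way, which is another measure. The path has a single stage.

Now return to C2 and C5, and to N8 and C9, at a second point of the path. At 98% of the stretch of the path in which the bonds change, the electronic energy at B3LYP-D3(BJ)/def2-SVP in the gas phase is 34.1 kcal/mol below the complex of the two partners, with C2-C5 at 1.53 Å (bond order 0.98), N8-C9 at 1.55 Å (1.00).

From the point at 98% of that stretch the energy has 13.8 kcal/mol yet to fall to the minimum at the product end of the path. The calculation gives a reaction energy of -47.9 kcal/mol between the minima at the two ends of the path, in electronic energy at B3LYP-D3(BJ)/def2-SVP in the gas phase.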